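How far apart do two kinds of calculation put the barrier of this step, and what should I allow for on a next one of its class?

Start with the drawing, which shows what sits on each reacting atom: `N#Cc1cccc([C:5]#[N+:8][O-:9])c1.C[C:7]#[CH:6]>>C[c:7]1[c:5](-c2cccc(C#N)c2)[n:8][o:9][cH:6]1`. As drawn, from left to right, this step is a 1,3-dipolar cycloaddition of a nitrile oxide to an alkyne. One reactant, `N#Cc1cccc([C:5]#[N+:8][O-:9])c1`, is a benzene ring with two groups meta to each other, a cyano group and the nitrile oxide group. In that group C5 bears the ring and is triply bonded to N8, which carries the formal positive charge, and N8 is joined to O9, which carries the formal negative charge. The other reactant, `C[C:7]#[CH:6]`, is propyne: C7 bears a methyl group, C6 bears a hydrogen, and a triple bond links the two carbons. Two bonds form, C5-C7 and O9-C6, and at the saddle point the reacting atoms form a ring of five atoms. The product, `C[c:7]1[c:5](-c2cccc(C#N)c2)[n:8][o:9][cH:6]1`, holds a new five-membered ring, in which C5 bears the benzene ring, C7 the methyl group and C6 its hydrogen, while C5-N8 and C7-C6, triple bonds in the reactants, are ring bonds.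

Counted from the separated molecules: electronic energies, gas phase, geometries from B3LYP-D3(BJ)/def2-SVP throughout. 19.5 kcal/mol at B3LYP/def2-SVP, 12.9 kcal/mol at B3LYP-D3(BJ)/def2-SVP: this step's barrier moves by -6.6 kcal/mol between the two. For that change the class's median is -6.9 kcal/mol over 138 steps computed alike; eight of ten lie between -8.5 kcal/mol and -5.2 kcal/mol; this step lies inside that span. For a next step of this class computed alike, add the class's median to its barrier at B3LYP/def2-SVP and allow 1.7 kcal/mol either way for the barrier at B3LYP-D3(BJ)/def2-SVP: eight of ten or more of the counted steps lay inside. If nothing is added, this step's barrier at B3LYP/def2-SVP is 6.6 kcal/mol off the one at B3LYP-D3(BJ)/def2-SVP; with the median added the sum reads 12.6 kcal/mol and misses by 0.3 kcal/mol: within the allowance. None of the 138 steps counted is this step.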